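`[CH2:8]=[N+:2]=[N-:3].c1coc([C:9]#[CH:7])n1>>c1coc([C:9]2=[CH:7][N:3]=[N:2][CH2:8]2)n1`

`[CH2:8]=[N+:2]=[N-:3].Fc1c(F)c(F)c([C:9]#[CH:7])c(F)c1F>>Fc1c(F)c(F)c([C:9]2=[CH:7][N:3]=[N:2][CH2:8]2)c(F)c1F`

The two reactions drawn here belong to one class: read from left to right, each is a 1,3-dipolar cycloaddition of a diazo compound to an alkyne.

The single change between the two structures is the group on C9: an oxazol-2-yl ring in the oxazol-2-yl member, a pentafluorophenyl ring in the pentafluorophenyl member. Everything else in the drawings is common to them. Diazomethane is the dipole in both, with its methylene carbon C8 double-bonded to the central nitrogen N2, which bears the positive formal charge, and N2 double-bonded to the terminal nitrogen N3, which bears the negative one. The other partner is in each case a terminal alkyne, with C7 carrying a hydrogen and C9 carrying the group. In the oxazol-2-yl member that group is a five-membered ring of three carbons, one nitrogen and one oxygen, attached through the ring carbon that lies between the oxygen and the nitrogen. In the pentafluorophenyl member it is a benzene ring attached through one carbon, with fluorine on each of the other five. Two new bonds form in both reactions: C8-C9 and N3-C7. C8-N2 drops to a single bond, and C9-C7, triple in the alkyne, is a double bond in the product. No pair of bonded atoms comes apart. The changed group stands directly on C9, a reacting atom that enters the new C8-C9 bond. Each product is a five-membered ring of C8, N2, N3, C7 and C9, with a double bond between N2 and N3, another between C7 and C9, and the group still on C9.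

Which barrier is the lower is said only for gaps over 1.0 kcal/mol; all barriers here come from one level, B3LYP-D3(BJ)/def2-SVP, in the gas phase; each structure is optimised at B3LYP-D3(BJ)/def2-SVP, and the harmonic frequencies are computed on it at the same level; either member's barrier starts from the separated molecules; the free energies are for 298.15 K, each molecule taken as an ideal gas at 1 atm; two freely moving molecules have become one body at the saddle point, which trades translation and rotation for vibration, and the free energy counts this trade where the electronic energy does not.

In electronic energy one finds a barrier of 8.0 kcal/mol for the oxazol-2-yl member and of 12.4 kcal/mol for the pentafluorophenyl member, a gap of 4.4 kcal/mol with the oxazol-2-yl member as the lower.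

The oxazol-2-yl member comes to a barrier of 20.7 kcal/mol in free energy, the pentafluorophenyl member to one of 24.7 kcal/mol; the oxazol-2-yl member's is the lower by 4.0 kcal/mol.

From electronic energy to free energy the oxazol-2-yl member's barrier moves by +12.7 kcal/mol and the pentafluorophenyl member's by +12.3 kcal/mol; the pentafluorophenyl member's barrier less the oxazol-2-yl member's makes a gap of +4.4 kcal/mol before the change and of +4.0 kcal/mol after, a move of 0.4 kcal/mol.

With 327 pairs of 313 reactions of this class counted, by size, the median move is 12.8 kcal/mol for a barrier and 0.6 kcal/mol for a gap, and eight gaps of ten move by 1.1 kcal/mol or less; of the 226 pairs whose gap is called in electronic energy, the order is kept in free energy by 196, turned round by none and too close to call for 30; the count holds this pair too.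

When a further pair of the class is taken up, take the gap in electronic energy as the estimate of the gap in free energy, usually to within 1.1 kcal/mol; a barrier by itself moves by 12.8 kcal/mol in the median, at least twice as far as a gap (0.6 kcal/mol); the 1.1 kcal/mol comes from the spread of the gaps' moves and holds nothing of the error of the harmonic treatment.

This pair's own move of the gap, 0.4 kcal/mol, lies within the 1.1 kcal/mol of eight in ten; and the order stands: the lower barrier is the oxazol-2-yl member's in electronic energy and in free energy.

How often such an estimate holds was counted on some computed cases of the class; for further cases it may hold less often.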